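The question asks how high the barrier of the step `C[C:9](=[S:4])[O:6][c:3]1cccc(-c2ccccc2F)c1>>C[C:9]([S:4][c:3]1cccc(-c2ccccc2F)c1)=[O:6]` is, and how far that number differs from level to level of theory on the same optimised structures.

The bond C3-S4 has to be made and the bond C3-O6 has to be broken. C3 is the ring carbon that carries oxygen on the left of the arrow and sulfur on the right, and the fluorophenyl group stands meta to it on both sides. C9 carries the methyl group and stays bonded to O6 and to S4 throughout the drawing. As drawn, O6-C9 rises to a double bond and C9-S4 drops to a single bond. The aryl ring therefore leaves O6 and arrives at S4, while both of these atoms stay on C9.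

The step drawn here, read from left to right, is a 1,3 shift of an aryl group from oxygen to sulfur in O-aryl thiono compounds.

The saddle point and the minima on both sides were optimised at B3LYP-D3(BJ)/def2-SVP in gas phase, and each of the remaining levels is a single point on those geometries. Three questions are open. What does each remaining level do to the barrier? How high is the barrier at each level? What is the reaction energy at each level?

Unless the sentence names something else, read every energy as electronic energy at B3LYP-D3(BJ)/def2-SVP in the gas phase and every barrier as measured from the reactant at its lowest located minimum.

Start with the level that changes the basis set alone. Set against B3LYP-D3(BJ)/def2-SVP, B3LYP-D3(BJ)/6-31G(d)//B3LYP-D3(BJ)/def2-SVP moves the barrier, counted from the reactant at its lowest located minimum, by 0.8 kcal/mol: the two values count as about the same; both barriers are in electronic energy in the gas phase. The next level changes the functional alone. Set against B3LYP-D3(BJ)/def2-SVP, PBE0-D3(BJ)/def2-SVP//B3LYP-D3(BJ)/def2-SVP moves the barrier, counted from the reactant at its lowest located minimum, by 0.9 kcal/mol: the two values count as about the same; both barriers are in electronic energy in the gas phase. The last of the three differs from the geometry's own level in both respects. Set against B3LYP-D3(BJ)/def2-SVP, PBE0-D3(BJ)/def2-TZVP//B3LYP-D3(BJ)/def2-SVP lowers the barrier, counted from the reactant at its lowest located minimum, by 1.3 kcal/mol; both barriers are in electronic energy in the gas phase.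

Now the barriers themselves, in the same order of levels. For the level of the geometry, the calculation gives a barrier of 42.4 kcal/mol at B3LYP-D3(BJ)/def2-SVP in the gas phase, in electronic energy, above the reactant at its lowest located minimum. Next in the series stands a barrier of 41.6 kcal/mol at B3LYP-D3(BJ)/6-31G(d)//B3LYP-D3(BJ)/def2-SVP in the gas phase, in electronic energy, above the reactant at its lowest located minimum. The third entry is a barrier of 43.3 kcal/mol at PBE0-D3(BJ)/def2-SVP//B3LYP-D3(BJ)/def2-SVP in the gas phase, in electronic energy, above the reactant at its lowest located minimum. The series closes with a barrier of 41.1 kcal/mol at PBE0-D3(BJ)/def2-TZVP//B3LYP-D3(BJ)/def2-SVP in the gas phase, in electronic energy, above the reactant at its lowest located minimum.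

The remaining question concerns the two ends of the step, the structure with the aryl ring on O6 and the structure with the aryl ring on S4. Between them, the level of the geometry has a reaction energy of -11.3 kcal/mol at B3LYP-D3(BJ)/def2-SVP in the gas phase, in electronic energy, between the reactant and the product, each at its lowest located minimum. In the same order as the barriers, the next entry is a reaction energy of -10.8 kcal/mol at B3LYP-D3(BJ)/6-31G(d)//B3LYP-D3(BJ)/def2-SVP in the gas phase, in electronic energy, between the reactant and the product, each at its lowest located minimum. The third entry is a reaction energy of -11.4 kcal/mol at PBE0-D3(BJ)/def2-SVP//B3LYP-D3(BJ)/def2-SVP in the gas phase, in electronic energy, between the reactant and the product, each at its lowest located minimum. The series of reaction energies closes with a reaction energy of -13.7 kcal/mol at PBE0-D3(BJ)/def2-TZVP//B3LYP-D3(BJ)/def2-SVP in the gas phase, in electronic energy, between the reactant and the product, each at its lowest located minimum.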